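Start at the reactant end of the path, where no bond has started to change and nothing yet joins the two molecules. You have this reaction in front of you: `CO[C:5](C)=[C:9]=O.CC(C)[CH:3]=[O:4]>>CO[C@:5]1(C)[C:9](=O)[O:4][C@H:3]1C(C)C`. As drawn, from left to right, this step is a [2+2] cycloaddition of a ketene with a carbonyl compound to a beta-lactone.

What stands on the left? The ketene holds a chain of cumulated double bonds: C5 is double-bonded to C9, and C9 is double-bonded to an oxygen that carries no label. C5 bears a methoxy group and a methyl group, and the methoxy oxygen is attached directly to this reacting carbon. C9 bears nothing beyond C5 and its oxygen. The second molecule is an aldehyde, with C3 as its carbonyl carbon and O4 as its carbonyl oxygen. C3 bears one hydrogen and an isopropyl group. The carbon right next to C3 is thus a branch point, with two methyl groups and a hydrogen of its own. O4 bears no group at all.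

Which bonds have to change on the way to the right-hand side? Two bonds form. C5-C3 is a new bond between two carbons, and it joins the methoxy-bearing carbon to the carbon that carries the isopropyl group. C9-O4 is a new bond between carbon and oxygen, and it joins the central carbon of the ketene to the aldehyde oxygen. Does any bond break as drawn? None does. Two double bonds change instead: C5-C9 drops to a single bond, and C3-O4 drops to a single bond. The unlabelled oxygen stays on C9 as a carbonyl oxygen.

Now look at the product, `CO[C@:5]1(C)[C:9](=O)[O:4][C@H:3]1C(C)C`. Its ring has four members, three carbons and one oxygen. Walk round it and you pass C5, C9, O4 and C3. What has become of the groups? Each stands where it stood: methoxy and methyl on C5, hydrogen and isopropyl on C3. C5 has gone from three neighbours to four, and so has C3, while C9 has gone from two neighbours to three. Both C5 and C3 are drawn with a defined configuration in the product.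

How far have the two new bonds come at the saddle point, and where does this step stand among its like?

How far a bond has come means the share that it has made of its change in Wiberg bond order between the path's two ends; energies are electronic, at B3LYP-D3(BJ)/def2-SVP, in the gas phase, counted from the complex of the two partners. The step has a barrier of 23.6 kcal/mol and a reaction energy of -34.6 kcal/mol. The saddle point in numbers: C5-C3 2.44 Å (bond order 0.25) and C9-O4 1.72 Å (bond order 0.47). The 342 steps of its class, computed alike, have a median of 34% for how far the two forming bonds have come at the saddle point, and eight of ten lie between 29% and 41%; here it is 35% on the mean: this step lies inside that span. Halved at the median of their reaction energies, -30.7 kcal/mol, these steps show a median of 32% at the saddle points of the more downhill half and of 36% in the other half: 4 points apart, the more downhill half the less far along, but step by step the tie is weak (a correlation of +0.33 between reaction energy and progress; under +0.50): in this class the two halves do not part clearly; this step is of the more downhill half. Three classes computed alike, in the order of their median reaction energies, each with that median and with the median of how far the bonds have come at its saddle points: 258 steps of the kind a 1,3-dipolar cycloaddition of an azomethine ylide to an alkene: -43.0 kcal/mol, 27%; this step's own class, 342 steps: -30.7 kcal/mol, 34%; 128 steps of the kind a loss of dihydrogen from a five-membered ring (a 1,4-elimination across the ring): +10.1 kcal/mol, 47%. Eight of ten or more of the steps of this step's class keep within 7 points of its median; allow for as much on a next step of the class.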